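Which bonds change between the two structures of this step, and what margin belongs on a further step of its class?

In the reaction as drawn, `CC(C)[C@@H:4]1[C:1](C)=[CH:8][S:6]1>>CC(C)/[CH:4]=[C:1](\C)[CH:8]=[S:6]`, an isopropyl group and a hydrogen sit on C4, a methyl group sits on C1, and C8 bears a hydrogen and is bonded to the sulfur atom S6. The step drawn here, read from left to right, is a four-electron ring opening of a 2H-thiete.

The reactant is a four-membered ring of C4, C1, C8 and S6, with its one double bond between C1 and C8 and with C4 as a stereocentre. The product is an open chain: the isopropyl group stands on C4 at one end of a carbon-carbon double bond, and a carbon-sulfur double bond ends the chain at S6. No new bond joins atoms that were apart in the reactant. S6-C4 breaks, and the ring is gone. S6-C8 rises to a double bond. C1-C4 rises to a double bond. C8-C1 drops to a single bond.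

All energies are electronic energies in the gas phase; the geometries come from B3LYP-D3(BJ)/def2-SVP and stay the same at both levels; reaction energies are differences between the reactant and the product, each at its lowest located minimum. From M06-2X/def2-TZVP to ωB97M-V/def2-TZVP this step's reaction energy goes from -3.4 kcal/mol to -2.3 kcal/mol: a shift of +1.1 kcal/mol. Within the class, over 106 counted steps, the same change of level shifts the reaction energy by +1.4 kcal/mol in the median, by +0.6 kcal/mol to +2.1 kcal/mol in eight of ten; this step, one of those counted, lies inside that span. For a further step in this class, add 1.4 kcal/mol to its reaction energy at M06-2X/def2-TZVP to estimate the one at ωB97M-V/def2-TZVP, with a margin of 0.8 kcal/mol, that span's farthest reach from its median; the margin is on the shift between the two levels alone, not on how accurate either level is; a margin of more than half the median (0.8 kcal/mol on 1.4 kcal/mol) leaves the sign of the shift settled in eight cases of ten and its size open between +0.6 kcal/mol and +2.1 kcal/mol: what carries over is which way, not how far. On this step: -3.4 kcal/mol plus 1.4 kcal/mol gives -2.0 kcal/mol; the value computed at ωB97M-V/def2-TZVP is -2.3 kcal/mol; the difference, 0.3 kcal/mol, is inside the margin; taken over unchanged, the value at M06-2X/def2-TZVP would lie 1.1 kcal/mol from the one at ωB97M-V/def2-TZVP.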